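Before any number is trusted, it pays to ask what the drawing alone settles. The reactant is `[H]/N=[CH:3]/[N:4]([C-:1]=C)/[N:6]=[O+]/[H]`, the product `[H]/N=[CH:3]/[C:1](=C)/[N:4]=[N:6]\O`. In the reactant N4 carries three groups: the carbon C3, which is the carbon of an imine and also bears one hydrogen; the carbon C1, which is drawn with a negative formal charge and a double bond to a terminal methylene; and the nitrogen N6, which is drawn with a double bond to a protonated, positively charged oxygen. C1 and C3 are both attached to N4 and have no bond to each other.

In the product the imine carbon sits on C1, and N4 keeps only C1 and N6 as neighbours. So C1-C3 forms and C3-N4 breaks: the imine group moves from nitrogen to the neighbouring carbon. The formal charges are gone from the drawing, the oxygen is a plain hydroxyl group, and N6-N4 rises to a double bond.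

What remains open? How high is the climb? Where on the way does the transition state lie? Does the migration pass through a resting point, or is it a single event? And how far has each of the two bonds at C3 come at a given place on the path?

Two conventions have to be fixed before any answer can be read. For energies, barriers are counted from the minimum at the reactant end of the path; unless something else is named they are given in electronic energy, in the gas phase, at B3LYP-D3(BJ)/def2-SVP. For bonding, the bond orders are of Wiberg's kind, in the IAO basis.

Start at the reactant end and look at the triangle of C1, C3 and N4. What is the distance between the two carbons there, and what does the molecule already cost? The calculation finds that at 1% of the stretch of the path in which the bonds change the electronic energy at B3LYP-D3(BJ)/def2-SVP in the gas phase is 10.1 kcal/mol above the minimum at the reactant end of the path, with C1-C3 at 2.29 Å (bond order 0.04), C3-N4 at 1.47 Å (0.88).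

Next, the shape of the route has to be known. On this, the path runs in one stage. The place of the summit is the following thing to ask for: the transition state comes at 38% of the stretch of the path in which the bonds change. Is that a summit near the reactant side in terms of bonding? Here judged by how far the bond changes have come, the transition state is early.

For each bond at C3 a sceptic wants a marker of its own. For the new bond, C1-C3 reaches half of its change at 42% of the stretch of the path in which the bonds change. For the old bond, C3-N4 reaches half of its change at 46% of that stretch.

Now the height itself. The path's own summit gives a barrier in electronic energy above the minimum at the reactant end of the path at B3LYP-D3(BJ)/def2-SVP in the gas phase that comes to 28.1 kcal/mol. Does the figure depend on the method? A second energy on the same geometries yields a barrier in electronic energy above the minimum at the reactant end of the path at ωB97M-V/def2-TZVP//B3LYP-D3(BJ)/def2-SVP in the gas phase that comes to 27.7 kcal/mol.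

What is left is the far side of the summit. There the thing to inspect is whether C3 still has any hold on N4, and where the energy stands relative to the start: at 75% of the stretch of the path in which the bonds change the electronic energy at B3LYP-D3(BJ)/def2-SVP in the gas phase is 15.0 kcal/mol below the minimum at the reactant end of the path, with C1-C3 at 1.55 Å (bond order 0.92), C3-N4 at 2.03 Å (0.08).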